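Take nothing on trust and start from what is drawn: `CO[CH2:5][C@H:1](C#N)[O:3][CH:8]=[O:7]>>CO/[CH:5]=[CH:1]\C#N.[O:3]=[CH:8][OH:7]`. On C1 sit a cyano group, the ester oxygen O3 and one hydrogen. Next to it, C5 carries a methoxy group and two hydrogens, and one of those is H5. O3 is joined to C8, which is doubly bonded to O7. The step drawn here, read from left to right, is an ester pyrolysis (syn elimination of an acid from a carboxylic or carbonic ester). What must change? H5-O7 forms, H5-C5 breaks and C1-O3 breaks. In the drawing, C5-C1 rises to a double bond, O3-C8 rises to a double bond and C8-O7 drops to a single bond. The atoms H5, C5, C1, O3, C8 and O7 make up the ring of six atoms at the transition state.

The forecaster expected the path to run as one stage, with one transition state carrying all three bond changes. It reasoned that the cyano group on C1 should restrain early cleavage of C1-O3. The forecaster judged that the conjugated alkene would pull the geometry forward, and that the transition state would sit near the middle of the path. It thought that stabilisation from the methoxy and cyano groups would already be partly felt at the transition state, and that this would lower the barrier a little. It expected H5 to shift from C5 to O7 in a single smooth motion, with H5-C5 lengthening as H5-O7 shortened at the same rate.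

Now to the calculation. Unless something else is named, an energy here is an electronic energy at B3LYP-D3(BJ)/def2-SVP in the gas phase and a barrier is counted from the minimum at the reactant end of the path. By bond order is meant the Wiberg bond order in the IAO basis, by charge the IAO charge.

Where do H5 and O3 stand at the first point worth checking? 3% into the stretch of the path in which the bonds change, the electronic energy at B3LYP-D3(BJ)/def2-SVP in the gas phase stands at 18.8 kcal/mol above the minimum at the reactant end of the path; H5-O7 is 1.89 Å long (bond order 0.03), H5-C5 is 1.09 Å long (0.89), C1-O3 is 1.62 Å long (0.82). And the transition state: where on the path does it lie? The transition state lies at 58% of the stretch of the path in which the bonds change. As for the position of the saddle point, the blind forecast that the transition state would be central holds: the three forming and breaking bonds have made 49% of their change in bond order at the transition state, on average: by that measure (under 40% early, over 60% late) it is central; where it lies on the way, in per cent of the stretch, is another measure.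

Now H5 itself: how far has it travelled between C5 and O7 there, and what is left of C1-O3? 58% into the stretch of the path in which the bonds change, the electronic energy at B3LYP-D3(BJ)/def2-SVP in the gas phase stands at 47.7 kcal/mol above the minimum at the reactant end of the path; H5-O7 is 1.36 Å long (bond order 0.32), H5-C5 is 1.28 Å long (0.51), C1-O3 is 2.04 Å long (0.34). At 58% of that stretch the path is not yet at its end: the energy there lies 47.7 kcal/mol above the minimum at the product end of the path. The step has a 0.0 kcal/mol reaction energy in electronic energy between the minima at the two ends of the path at B3LYP-D3(BJ)/def2-SVP in the gas phase.

How high is the saddle point, checked at two levels? The calculation gives a barrier that comes to 55.5 kcal/mol in electronic energy above the minimum at the reactant end of the path at ωB97M-V/def2-TZVP//B3LYP-D3(BJ)/def2-SVP in the gas phase. The profile along the path has a barrier that comes to 47.7 kcal/mol in electronic energy above the minimum at the reactant end of the path at B3LYP-D3(BJ)/def2-SVP in the gas phase. The blind forecast of 42.0 kcal/mol for the barrier in electronic energy above the minimum at the reactant end of the path at B3LYP-D3(BJ)/def2-SVP in the gas phase came out 5.7 kcal/mol too low.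

Do H5-C5, H5-O7 and C1-O3 change together, or one after the other? H5-O7 is half changed at 62% of the stretch of the path in which the bonds change; H5-C5 is half changed at 60% of that stretch; C1-O3 is half changed at 52% of that stretch. On the sequence of H5-C5 and H5-O7, the blind forecast that the two bonds would change together along the path is left without a verdict here. The forecast that the path would run in one stage holds: along the path the bonds change in one stage.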